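In `C[C:5](=[CH2:3])[CH-:1][N+:7]#[C:8]C1OCCO1>>C[C:5]1=[CH:1][N:7]=[C:8](C2OCCO2)[CH2:3]1`, one bond has to be made, C8-C3, and none has to be broken outright: the rest of the change is a reshuffling of bond orders. C8-C3 joins the methylene end of the vinyl unit to the carbon that carries the ring with two oxygens. In the same step, C5-C3 drops to a single bond, C1-C5 rises to a double bond, and the triple bond C8-N7 drops to a double bond. On the left of the arrow, C1 bears a formal negative charge and N7 a formal positive charge; on the right, both formal charges are gone. The drawn product holds a new five-membered ring containing one nitrogen, beside the ring with two oxygens that was there from the start.

The step drawn here, read from left to right, is a 1,5-electrocyclisation of a C-vinyl nitrile ylide.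

This description fixes which bonds change and leaves the energy open. How high is the saddle point between these two structures? Is that height one number, or several? What happens to it when the electronic method is exchanged on unchanged geometries, and what happens when a surrounding medium is introduced? And how far down does the path lead on the product side?

A quoted barrier carries a convention with it. What follows is electronic energy at ωB97M-V/def2-TZVP on geometries from B3LYP-D3(BJ)/def2-SVP in the gas phase, with each barrier counted from the reactant at its lowest located minimum, wherever nothing else is named. For the closure of C8-C3, the calculation finds a 13.7 kcal/mol barrier at ωB97M-V/def2-TZVP//B3LYP-D3(BJ)/def2-SVP in the gas phase, in electronic energy, above the reactant at its lowest located minimum.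

This figure is one reading of one saddle point. Holding the structures fixed and changing only the method of evaluation produces a series of readings. Level after level on the same structures (the saddle point and the minima on both sides, from B3LYP-D3(BJ)/def2-SVP), the barrier in electronic energy above the reactant at its lowest located minimum in the gas phase reads 15.2 kcal/mol at B3LYP-D3(BJ)/def2-SVP, 14.3 kcal/mol at B3LYP-D3(BJ)/6-31G(d), 15.5 kcal/mol at M06-2X/6-311+G(d,p), 14.9 kcal/mol at ωB97X-D/def2-SVP and 13.7 kcal/mol at ωB97M-V/def2-TZVP.

Each reading can then be held against the level that supplied the geometries, one method at a time. The change of basis set within one functional comes first. Set against B3LYP-D3(BJ)/def2-SVP, B3LYP-D3(BJ)/6-31G(d)//B3LYP-D3(BJ)/def2-SVP moves the barrier, counted from the reactant at its lowest located minimum, by 0.9 kcal/mol: the two values count as about the same; both barriers are in electronic energy in the gas phase.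

Two other functionals are next. Set against B3LYP-D3(BJ)/def2-SVP, M06-2X/6-311+G(d,p)//B3LYP-D3(BJ)/def2-SVP moves the barrier, counted from the reactant at its lowest located minimum, by 0.3 kcal/mol: the two values count as about the same; both barriers are in electronic energy in the gas phase. Set against B3LYP-D3(BJ)/def2-SVP, ωB97X-D/def2-SVP//B3LYP-D3(BJ)/def2-SVP moves the barrier, counted from the reactant at its lowest located minimum, by 0.3 kcal/mol: the two values count as about the same; both barriers are in electronic energy in the gas phase.

A last variation keeps the method and replaces the surroundings, with two solvents, each through two continuum models. At B3LYP-D3(BJ)/def2-SVP, in electronic energy, a conductor-like polarizable continuum model of acetonitrile in place of the gas phase moves the barrier, counted from the reactant at its lowest located minimum, by 0.0 kcal/mol: the two values count as about the same. At B3LYP-D3(BJ)/def2-SVP, in electronic energy, the SMD (solvation model based on density) continuum model of acetonitrile in place of the gas phase moves the barrier, counted from the reactant at its lowest located minimum, by 0.0 kcal/mol: the two values count as about the same.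

The second solvent enters in the same way. At B3LYP-D3(BJ)/def2-SVP, in electronic energy, a conductor-like polarizable continuum model of toluene in place of the gas phase moves the barrier, counted from the reactant at its lowest located minimum, by 0.0 kcal/mol: the two values count as about the same. At B3LYP-D3(BJ)/def2-SVP, in electronic energy, the SMD (solvation model based on density) continuum model of toluene in place of the gas phase moves the barrier, counted from the reactant at its lowest located minimum, by 0.2 kcal/mol: the two values count as about the same.

What remains is the other side of the saddle point: the new ring as drawn, with its charges gone.

The step has a -50.8 kcal/mol reaction energy at ωB97M-V/def2-TZVP//B3LYP-D3(BJ)/def2-SVP in the gas phase, in electronic energy, between the minima at the two ends of the path. The path shows a -42.6 kcal/mol reaction energy at B3LYP-D3(BJ)/def2-SVP in the gas phase, in electronic energy, between the minima at the two ends of the path.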